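`C[C:5]#[N+:8][CH2-:6].FC(F)(F)[C:2]#[CH:1]`

Let us take this case slowly, and you follow with the structures in front of you. The bonds to be made are C5-C1 and C6-C2, each a new bond between the two molecules, and the drawn structures break none. The one partner is `C[C:5]#[N+:8][CH2-:6]`. Read it from the right: C6 is a methylene end with a formal negative charge, N8 beside it carries the formal positive charge, and C5 is triply bonded to N8 and bears a methyl group. The other partner is `FC(F)(F)[C:2]#[CH:1]`, an alkyne in which C1 carries a hydrogen and C2 carries the trifluoromethyl group.

What comes out? You get `C[C:5]1=[N:8][CH2:6][C:2](C(F)(F)F)=[CH:1]1`, a ring of five atoms. Go round it: C5, N8, C6, C2, C1 and back to C5. The methyl group still sits on C5 and the trifluoromethyl group still sits on C2. Inside the alkyne, C1-C2 drops to a double bond, and inside the other partner, so does C5-N8.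

Now the questions, and you leave them open for the moment. Where on the path does the transition state lie? How far have the two new bonds come when the system gets there? Does either of them run ahead of the other? How high is the barrier? Does the path have one stage or several?

Two conventions are needed on the way. For the bonds, bond orders are Wiberg bond orders in the IAO basis and charges are IAO charges. For the energies, energies are given in electronic energy at B3LYP-D3(BJ)/def2-SVP in the gas phase, unless something else is named, and a barrier is counted from the complex of the two partners.

Start with the location of the saddle point. In the calculation, the transition state lies at 25% of the stretch of the path in which the bonds change. What do the two carbon-carbon contacts look like at that place? Keep your eye on the distance from C5 to C1 and on the distance from C6 to C2, and on the bond order of each: 25% into the stretch of the path in which the bonds change, the electronic energy at B3LYP-D3(BJ)/def2-SVP in the gas phase stands at 4.0 kcal/mol above the complex of the two partners; C5-C1 is 2.51 Å long (bond order 0.19), C6-C2 is 2.58 Å long (0.15). Which of the two has come further there? By the computed bond orders, at the transition state, C5-C1 and C6-C2 are about equally far along. And how does the saddle point stand as a whole? Here judged by how far the bond changes have come, the transition state is early.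

How high is it, then? The path itself has a barrier in electronic energy above the complex of the two partners at B3LYP-D3(BJ)/def2-SVP in the gas phase that comes to 4.0 kcal/mol. A single-point energy on the same geometries yields a barrier in electronic energy above the complex of the two partners at ωB97M-V/def2-TZVP//B3LYP-D3(BJ)/def2-SVP in the gas phase that comes to 5.3 kcal/mol.

You asked about stages. Followed from one end to the other, the path runs in one stage.

Next, ask where each new bond passes the midpoint of its own change. For the bond at the methyl-bearing carbon, C5-C1 reaches half of its change at 55% of the stretch of the path in which the bonds change. For the bond at the methylene end, C6-C2 reaches half of its change at 53% of that stretch.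

Finally, move on toward the product end and look at the same two contacts once again, together with the energy at that place: 76% into the stretch of the path in which the bonds change, the electronic energy at B3LYP-D3(BJ)/def2-SVP in the gas phase stands at 38.6 kcal/mol below the complex of the two partners; C5-C1 is 1.96 Å long (bond order 0.80), C6-C2 is 1.80 Å long (0.83).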